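`C[S@@+:5]([CH2-:9])[CH2:1][CH2:3]c1ncco1`

A: Five atoms form the ring in which the bonds change: C9, H3, C3, C1 and S5. The step as drawn is `C[S@@+:5]([CH2-:9])[CH2:1][CH2:3]c1ncco1>>C[S:5][CH3:9].c1coc([CH:3]=[CH2:1])n1`.

B: Take me round that ring. Which atoms are bonded in the reactant?

A: In `C[S@@+:5]([CH2-:9])[CH2:1][CH2:3]c1ncco1`, S5 bears a positive charge and three carbons: a methyl group, the methylene C9 with its negative charge, and C1. C1 is joined to C3, and C3 holds H3 and the five-membered ring with its oxygen and nitrogen. C9 and H3 have no bond between them as drawn; that is the one gap in the ring.

B: And on the other side of the arrow?

A: There stand `C[S:5][CH3:9]` and `[CH2:1]=[CH:3]c1ncco1`. H3-C9 forms, H3-C3 breaks and C1-S5 breaks, while C3-C1 rises to a double bond. As drawn, from left to right, this step is an alpha',beta elimination of a free sulfonium ylide over five centres, the ylide carbon taking the beta hydrogen, giving an alkene and a sulfide.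

B: Then H3 passes from C3 to C9 and S5 parts from C1. What is open is how these changes are spaced along the path and where the summit lies. In what terms do we tell the energies and bond orders?

A: Here the level is B3LYP-D3(BJ)/def2-SVP in the gas phase, energies are told in electronic energy and a barrier is measured from the minimum at the reactant end of the path, save where something else is named. Bond orders are Wiberg bond orders in the IAO basis and charges are IAO charges.

B: Which bonds do we read at the opening point of the path?

A: H3-C9, H3-C3 and C1-S5, the three drawn as changing. 2% into the stretch of the path in which the bonds change, the electronic energy at B3LYP-D3(BJ)/def2-SVP in the gas phase stands at 1.1 kcal/mol above the minimum at the reactant end of the path; H3-C9 is 2.14 Å long (bond order 0.09), H3-C3 is 1.13 Å long (0.83), C1-S5 is 2.00 Å long (0.69).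

B: Where does the transition state lie?

A: The transition state comes at 26% of the stretch of the path in which the bonds change. Judged by how far the bond changes have come at the transition state, 28% on average (under 40% early, over 60% late), the transition state is early; the per cent of the stretch says where it lies on the way, which is another measure.

B: How high is it?

A: That point carries a 4.6 kcal/mol barrier above the minimum at the reactant end of the path, in electronic energy at B3LYP-D3(BJ)/def2-SVP in the gas phase. Beside it, the calculation gives a 10.9 kcal/mol barrier above the minimum at the reactant end of the path, in electronic energy at ωB97M-V/def2-TZVP//B3LYP-D3(BJ)/def2-SVP in the gas phase.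

B: Do H3-C3, H3-C9 and C1-S5 change together or one after the other?

A: Along the path H3-C3 changes before C1-S5, and along the path C1-S5 lags behind H3-C9. Along the path H3-C3 and H3-C9 change together. Along the path the bonds change in one stage.

B: At what point of the stretch is each bond half changed?

A: H3-C9 is half changed at 30% of the stretch of the path in which the bonds change, H3-C3 is half changed at 30% of that stretch, and C1-S5 is half changed at 48% of that stretch.

B: What stands at H3-C9, H3-C3 and C1-S5 further along?

A: 74% into the stretch of the path in which the bonds change, the electronic energy at B3LYP-D3(BJ)/def2-SVP in the gas phase stands at 27.5 kcal/mol below the minimum at the reactant end of the path; H3-C9 is 1.10 Å long (bond order 0.92), H3-C3 is 2.17 Å long (0.03), C1-S5 is 2.53 Å long (0.18). From the point at 74% of that stretch the energy has 11.9 kcal/mol yet to fall to the minimum at the product end of the path. The step as a whole comes out with a reaction energy of -39.4 kcal/mol between the minima at the two ends of the path, in electronic energy at B3LYP-D3(BJ)/def2-SVP in the gas phase.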